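`C1COC([C:2]([CH2:1][CH2:6][CH:4]=[CH2:5])=[CH2:8])O1`

Six carbon atoms carry every change in this step: C1, C2, C8, C5, C4 and C6. In `C1COC([C:2]([CH2:1][CH2:6][CH:4]=[CH2:5])=[CH2:8])O1` they lie as an open chain. C2 bears the dioxolane ring and a double bond to the methylene end C8. From C2 the chain runs through C1 and C6 to C4, which is doubly bonded to the terminal C5. For the rearrangement the two methylene ends must meet, so that C5-C8 forms, while in the middle of the chain C6-C1 breaks. C2-C8 and C5-C4 each drop to a single bond, and C1-C2 and C4-C6 each rise to a double bond. The outcome, `C1COC([C:2](=[CH2:1])[CH2:8][CH2:5][CH:4]=[CH2:6])O1`, has the same plain structure as the starting material, `C=CCCC(=C)C1OCCO1`; only the labels show that the carbon atoms have changed places.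

At the saddle point the reacting atoms form a ring of six atoms, in the boat shape. This saddle point and the minima on both sides were optimised at B3LYP-D3(BJ)/def2-SVP in the gas phase; each further level enters as a single point on those structures.

How high is the barrier of a step whose two sides are the same molecule? How does the number differ between levels? One convention comes before any energy: barriers are counted from the reactant at its lowest located minimum; unless something else is named they are given in electronic energy, in the gas phase, at B3LYP-D3(BJ)/def2-SVP.

For the geometry's own level the computed value is a 38.4 kcal/mol barrier in electronic energy above the reactant at its lowest located minimum at B3LYP-D3(BJ)/def2-SVP in the gas phase, beside a reaction energy of 0.0 kcal/mol in electronic energy between the separate, relaxed molecules of the two sides at B3LYP-D3(BJ)/def2-SVP in the gas phase.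

The same basis set is taken next, and going from B3LYP-D3(BJ)/def2-SVP to B3LYP/def2-SVP//B3LYP-D3(BJ)/def2-SVP, in electronic energy in the gas phase, raises the barrier, counted from the reactant at its lowest located minimum, by 2.1 kcal/mol. With the other basis set, going from B3LYP-D3(BJ)/def2-SVP to B3LYP-D3(BJ)/def2-TZVP//B3LYP-D3(BJ)/def2-SVP, in electronic energy in the gas phase, lowers the barrier, counted from the reactant at its lowest located minimum, by 1.2 kcal/mol. For the remaining level, going from B3LYP-D3(BJ)/def2-SVP to PBE0-D3(BJ)/def2-TZVP//B3LYP-D3(BJ)/def2-SVP, in electronic energy in the gas phase, moves the barrier, counted from the reactant at its lowest located minimum, by 0.6 kcal/mol, which counts as about the same. Set side by side for this one saddle point, keeping the structures of the saddle point and of the minima on both sides as B3LYP-D3(BJ)/def2-SVP gave them, the barrier in electronic energy above the reactant at its lowest located minimum in the gas phase is 38.4 kcal/mol at B3LYP-D3(BJ)/def2-SVP, 40.5 kcal/mol at B3LYP/def2-SVP, 37.3 kcal/mol at B3LYP-D3(BJ)/def2-TZVP and 39.0 kcal/mol at PBE0-D3(BJ)/def2-TZVP.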